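`[F:8][C:7][F:9].CC[C:3]#[C:5]C(=O)N(C)C`

Let us start with what sits on the reacting atoms. C7 carries two fluorines and nothing else. C3 and C5 are the two ends of a triple bond: C3 bears an ethyl group, and C5 bears the dimethylamide group through its carbonyl carbon. We write the step out: `[F:8][C:7][F:9].CC[C:3]#[C:5]C(=O)N(C)C>>CC[C:3]1=[C:5](C(=O)N(C)C)[C@:7]1([F:8])[F:9]`. The step drawn here, read from left to right, is an addition of a singlet carbene to an alkyne (a cyclopropene forms). Reading the drawing, C7-C3 and C7-C5 form, and a three-membered ring closes around C3, C5 and C7.

How hard should this be? The forecaster pictured the carbene as stabilised by its fluorines and less reactive than simple alkyl carbenes. The forecaster reasoned that the amide carbonyl would lower the nucleophilicity of the triple bond. The forecaster judged alkynes less reactive than alkenes toward such a carbene. One would then expect a genuine barrier above the complex. For the energy of the whole step, the forecaster reasoned that the two new bonds would be offset by the cost of the three-membered ring and by the stabilisation of the free carbene. The forecaster expected a clearly exothermic reaction that would stay short of enormous.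

Now we fix our terms. The level is ωB97M-V/def2-TZVP//B3LYP-D3(BJ)/def2-SVP in the gas phase and the energies are given in electronic energy, unless something else is named; a barrier is counted from the complex of the two partners. For this step the calculation finds a barrier in electronic energy above the complex of the two partners at ωB97M-V/def2-TZVP//B3LYP-D3(BJ)/def2-SVP in the gas phase that comes to 12.5 kcal/mol. The blind forecast of 13.0 kcal/mol for the barrier in electronic energy above the complex of the two partners at ωB97M-V/def2-TZVP//B3LYP-D3(BJ)/def2-SVP in the gas phase lies 0.5 kcal/mol over the calculated value and counts as a hit.

We walk through the kinds of energy next, beginning with the vibrational zero point. Here we have a barrier in electronic energy with zero-point energy above the complex of the two partners at ωB97M-V/def2-TZVP//B3LYP-D3(BJ)/def2-SVP in the gas phase that comes to 12.6 kcal/mol. Seen from the level of the geometries, going from electronic energy to electronic energy with zero-point energy at B3LYP-D3(BJ)/def2-SVP in the gas phase moves the barrier, counted from the complex of the two partners, by 0.1 kcal/mol, which counts as about the same.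

The next quantity is the heat taken up at constant pressure on going from the minimum to the saddle point. On that scale we find a barrier in enthalpy above the complex of the two partners at ωB97M-V/def2-TZVP//B3LYP-D3(BJ)/def2-SVP in the gas phase that comes to 11.6 kcal/mol. Seen the same way, going from electronic energy to enthalpy at B3LYP-D3(BJ)/def2-SVP in the gas phase moves the barrier, counted from the complex of the two partners, by 0.9 kcal/mol, which counts as about the same.

Free energy is our next stop, where we meet a barrier in free energy (harmonic, 1 atm) above the complex of the two partners at ωB97M-V/def2-TZVP//B3LYP-D3(BJ)/def2-SVP in the gas phase that comes to 15.1 kcal/mol. Going from electronic energy to free energy (harmonic, 1 atm) at B3LYP-D3(BJ)/def2-SVP in the gas phase raises the barrier, counted from the complex of the two partners, by 2.6 kcal/mol. The low modes get their own treatment in a barrier in free energy (low modes after Grimme, 1 atm) above the complex of the two partners at ωB97M-V/def2-TZVP//B3LYP-D3(BJ)/def2-SVP in the gas phase that comes to 14.2 kcal/mol. Going from electronic energy to free energy (low modes after Grimme, 1 atm) at B3LYP-D3(BJ)/def2-SVP in the gas phase raises the barrier, counted from the complex of the two partners, by 1.7 kcal/mol. We turn to the other standard state and write down a barrier in free energy (harmonic, 1 M) above the complex of the two partners at ωB97M-V/def2-TZVP//B3LYP-D3(BJ)/def2-SVP in the gas phase that comes to 15.1 kcal/mol. With the low modes treated again, we arrive at a barrier in free energy (low modes after Grimme, 1 M) above the complex of the two partners at ωB97M-V/def2-TZVP//B3LYP-D3(BJ)/def2-SVP in the gas phase that comes to 14.2 kcal/mol.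

Let us keep the geometries and exchange the method. The barrier in electronic energy above the complex of the two partners in the gas phase, always with the saddle point and the minima on both sides as optimised at B3LYP-D3(BJ)/def2-SVP, comes to 7.6 kcal/mol at B3LYP-D3(BJ)/def2-SVP, 5.8 kcal/mol at PBE0-D3(BJ)/def2-SVP, 11.9 kcal/mol at ωB97X-D/def2-TZVP and 12.5 kcal/mol at ωB97M-V/def2-TZVP. Set against B3LYP-D3(BJ)/def2-SVP, PBE0-D3(BJ)/def2-SVP//B3LYP-D3(BJ)/def2-SVP lowers the barrier, counted from the complex of the two partners, by 1.8 kcal/mol, both in electronic energy in the gas phase. Likewise, set against B3LYP-D3(BJ)/def2-SVP, ωB97X-D/def2-TZVP//B3LYP-D3(BJ)/def2-SVP raises the barrier, counted from the complex of the two partners, by 4.3 kcal/mol, both in electronic energy in the gas phase.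

Last on the board come the continuum media. First, going from the gas phase to a conductor-like polarizable continuum model of acetonitrile at B3LYP-D3(BJ)/def2-SVP, in electronic energy, moves the barrier, counted from the complex of the two partners, by 0.8 kcal/mol, which counts as about the same. Then, going from the gas phase to the SMD (solvation model based on density) continuum model of acetonitrile at B3LYP-D3(BJ)/def2-SVP, in electronic energy, moves the barrier, counted from the complex of the two partners, by 0.3 kcal/mol, which counts as about the same. Next, going from the gas phase to a conductor-like polarizable continuum model of toluene at B3LYP-D3(BJ)/def2-SVP, in electronic energy, moves the barrier, counted from the complex of the two partners, by 0.4 kcal/mol, which counts as about the same. Finally, going from the gas phase to the SMD (solvation model based on density) continuum model of toluene at B3LYP-D3(BJ)/def2-SVP, in electronic energy, moves the barrier, counted from the complex of the two partners, by 0.8 kcal/mol, which counts as about the same.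

The step leads to the cyclopropene `CCC1=C(C(=O)N(C)C)C1(F)F`. The path has a reaction energy of -52.2 kcal/mol in electronic energy between the minima at the two ends of the path at B3LYP-D3(BJ)/def2-SVP in the gas phase. It also has a reaction energy of -48.4 kcal/mol in electronic energy between the minima at the two ends of the path at ωB97M-V/def2-TZVP//B3LYP-D3(BJ)/def2-SVP in the gas phase. The blind forecast of -32.0 kcal/mol for the reaction energy in electronic energy between the minima at the two ends of the path at ωB97M-V/def2-TZVP//B3LYP-D3(BJ)/def2-SVP in the gas phase lies 16.4 kcal/mol over the calculated value.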